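Student: If the difluoromethyl group on the aldehyde carbon is swapped for an oxazol-2-yl group, what happens to the barrier of this ring closure?

Tutor: Let us begin with the drawing and leave the energies for later. Here is the reaction with the difluoromethyl group: `C/[CH:5]=[CH:2]/[CH:7]=[CH:1]/Cl.FC(F)[CH:4]=[O:8]>>C[C@@H:5]1[CH:2]=[CH:7][C@H:1](Cl)[C@@H:4](C(F)F)[O:8]1`. The diene `C/[CH:5]=[CH:2]/[CH:7]=[CH:1]/Cl` carries a chlorine on C1 and a methyl group on C5. The aldehyde `[O:8]=[CH:4]C(F)F` has its difluoromethyl group on C4, and the aldehyde `[O:8]=[CH:4]c1ncco1` has an oxazol-2-yl group in that same place. Nothing else differs between the two reactions. Two bonds form, C1-C4 and C5-O8, while C4-O8, C1-C7 and C2-C5 drop to single bonds and C2-C7 rises to a double bond. The changed group therefore sits directly on an atom that gains a bond.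

What would one expect from the drawing alone? The forecaster reasoned that the difluoromethyl group would pull electron density out of the carbonyl and offer it no conjugation. It expected the oxazol-2-yl ring to steady the reactant carbonyl by conjugation, and it thought part of that conjugation would be lost as C4 pyramidalizes. The forecaster concluded that the difluoromethyl aldehyde should reach its transition state more easily, and it expected a clear difference between the two barriers.

Unless the sentence names something else, read every energy as electronic energy at ωB97M-V/def2-TZVP on geometries from B3LYP-D3(BJ)/def2-SVP in the gas phase and every barrier as measured from the separated molecules. The blind forecast that the difluoromethyl member would have the lower barrier holds: the barrier in electronic energy above the separated molecules at ωB97M-V/def2-TZVP//B3LYP-D3(BJ)/def2-SVP in the gas phase for the difluoromethyl member, 19.4 kcal/mol, is lower than that for the oxazol-2-yl member, 21.5 kcal/mol. On the size of the difference, the blind forecast of 3.0 kcal/mol for the gap by which the difluoromethyl member would lie below the other, both barriers taken in electronic energy above the separated molecules at ωB97M-V/def2-TZVP//B3LYP-D3(BJ)/def2-SVP in the gas phase, came out 0.9 kcal/mol too large, which counts as a hit. Between the two aldehydes, the barrier in electronic energy above the separated molecules at ωB97M-V/def2-TZVP//B3LYP-D3(BJ)/def2-SVP in the gas phase of the oxazol-2-yl member lies 2.1 kcal/mol above that of the difluoromethyl member.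

Now let us look inside the two transition states. In each member the reacting atoms form a ring of six atoms, on the exo path. The charges are IAO charges and the bond orders are of Wiberg's kind, in the IAO basis, at B3LYP-D3(BJ)/def2-SVP. We begin at C4, the atom that carries the change, and at the bond it makes to C1: the two members are about the same in the share of its change in bond order that C1-C4 has made, the charge on C1, the charge on C5 and the charge on C4, all at the transition state. For the other new bond, C5-O8, the share of its change in bond order that C5-O8 has made at the transition state of the oxazol-2-yl member, 43%, is larger than that at the transition state of the difluoromethyl member, 34%. Within the oxazol-2-yl member alone, C5-O8 and C1-C4 are about equally far along at the transition state of the oxazol-2-yl member. On O8 itself, the charge on O8 at the transition state of the oxazol-2-yl member, -0.40 e, is more positive than that at the transition state of the difluoromethyl member, -0.44 e.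

Then we can follow the path to where the step ends: the reaction energy in electronic energy between the separate, relaxed molecules of the two sides at ωB97M-V/def2-TZVP//B3LYP-D3(BJ)/def2-SVP in the gas phase for the oxazol-2-yl member, -28.8 kcal/mol, is higher than that for the difluoromethyl member, -32.3 kcal/mol. For a second look at the two barriers, the barrier in electronic energy above the separated molecules at B3LYP-D3(BJ)/def2-SVP in the gas phase for the oxazol-2-yl member, 16.0 kcal/mol, is higher than that for the difluoromethyl member, 12.2 kcal/mol.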